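In `C[C@H](C#N)C[CH2:1][OH:8]>>C[C@H](C#N)C[CH:1]=[O:8].[H][H]`, the bond to be made is H1-H8 and the bonds to be broken are C1-H1 and O8-H8. This step is classed by the bonds that change in it: a hydrogen-hydrogen bond forms, a carbon-hydrogen bond breaks, a hydrogen-oxygen bond breaks and a carbon-oxygen single bond becomes a double bond; the other members are steps that start from one molecule, taken from two public data sets and computed anew, that share this pattern. The class takes in which changing bonds share an atom and leaves out all else in a structure; in size the members go up to 9 non-hydrogen atoms. The reactant is a primary alcohol with one stereocentre. C1 is its carbinol carbon and carries O8, H1, one further hydrogen and a methylene group; O8 is the hydroxyl oxygen and carries H8. The methylene group is joined to the stereocentre, a carbon that bears a methyl group, a cyano group and a hydrogen. C1 and O8 are directly bonded, so the two departing hydrogens start on adjacent atoms of one molecule. The drawing has no second molecule on the reactant side. At the saddle point the reacting atoms C1, H1, H8 and O8 form a ring of four atoms. C1-O8 rises to a double bond. The products are two molecules: an aldehyde, whose carbonyl carbon C1 now bears O8, one hydrogen and the methylene group, and dihydrogen, made of H1 and H8. Gas phase, electronic energies, barriers from the minimum at the reactant end of the path; the geometries come from B3LYP-D3(BJ)/def2-SVP. From M06-2X/def2-TZVP to ωB97M-V/def2-TZVP this step's barrier goes from 91.8 kcal/mol to 90.2 kcal/mol: by -1.6 kcal/mol. In its class, 106 steps computed alike, the same change comes to -1.8 kcal/mol in the median and to between -2.7 kcal/mol and -1.4 kcal/mol in eight of ten: this step lies inside that span. The barrier at ωB97M-V/def2-TZVP of a next step computed alike is estimated by its barrier at M06-2X/def2-TZVP with the class's median added, give or take 0.9 kcal/mol: the sum lay that near in eight of ten or more of the steps counted. If nothing is added, this step's barrier at M06-2X/def2-TZVP is 1.6 kcal/mol off the one at ωB97M-V/def2-TZVP; with the median added the sum reads 90.0 kcal/mol and misses by 0.2 kcal/mol: within the allowance. This step is one of the 106 steps counted.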